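Which bonds have to be made and broken in this step, and at which labelled atoms does each change happen?

Take the drawing from left to right, with every reacting atom carrying its label: `COC(=O)[C:8]#[N+:3][O-:5].COC(=O)[C:7]#[C:9]C(F)(F)F>>COC(=O)[c:8]1[n:3][o:5][c:9](C(F)(F)F)[c:7]1C(=O)OC`.

The step drawn here, read from left to right, is a 1,3-dipolar cycloaddition of a nitrile oxide to an alkyne.

Two bonds have to be made: C8-C7, between the carbon of the nitrile oxide and the alkyne carbon that bears an ester group, and O5-C9, between the oxygen of the nitrile oxide and the alkyne carbon that bears the trifluoromethyl group. The drawing breaks no bond outright. On the left stand two separate molecules. The nitrile oxide `COC(=O)[C:8]#[N+:3][O-:5]` offers a chain of three reacting atoms, C8, N3 and O5, with a triple bond C8-N3, a formal positive charge on N3 and a formal negative charge on O5; a methyl ester group sits at C8. Its partner `COC(=O)[C:7]#[C:9]C(F)(F)F` is an alkyne whose triple bond joins C7 and C9. On the right stands one neutral molecule, the isoxazole `COC(=O)[c:8]1[n:3][o:5][c:9](C(F)(F)F)[c:7]1C(=O)OC`, whose five-membered ring runs through C8, N3, O5, C9 and C7. Both C8-N3 and C7-C9 are ring bonds on this side, where the left side draws them triple, and the two formal charges are gone. The two methyl ester groups stand on neighbouring ring atoms, C8 and C7.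

Everything here is at B3LYP-D3(BJ)/def2-SVP in the gas phase, the geometries and harmonic frequencies too; each reaction energy is the difference between the separate, relaxed molecules of the two sides: what the product side has, less what the reactant side has; in this class two molecules become one. This step has an electronic reaction energy of -84.1 kcal/mol; with zero-point energy it stands at -80.4 kcal/mol: a correction of +3.7 kcal/mol. The correction is a change in zero-point energy, the energy that every vibration keeps even at absolute zero: one molecule made from two has more vibrations than the two had together. Over all 22,029 computed steps in which two molecules become one, whatever their class, none larger than 28 non-hydrogen atoms, the median of the corrections is +4.5 kcal/mol and four in five fall between +3.4 kcal/mol and +5.6 kcal/mol; so a step of no known class is estimated by its electronic reaction energy plus 4.5 kcal/mol, with 1.1 kcal/mol as the margin. That count is mostly of cycloadditions, though, and a whole class of any kind can lie outside its margin. In this class by itself 231 steps are counted: a median correction of +4.7 kcal/mol, with four in five from +3.9 kcal/mol to +5.1 kcal/mol; the step told here stands under that range. For a further step of the class: add 4.7 kcal/mol to its electronic reaction energy to obtain the one with zero-point energy; margin 0.8 kcal/mol, that range's farthest reach from its median; what the margin covers is the correction's spread, not the error of a reaction energy. For this step the count of molecules alone leads to -79.6 kcal/mol, the calculation to -80.4 kcal/mol: a gap of 0.8 kcal/mol, inside the count's margin of 1.1 kcal/mol. With the class known, -84.1 kcal/mol plus 4.7 kcal/mol comes to -79.4 kcal/mol, which leaves 1.0 kcal/mol to the computed -80.4 kcal/mol, outside the class's margin of 0.8 kcal/mol; the nearer estimate is the coarser one.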